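The step is drawn as `Br[C:3]([CH:5]=[CH2:7])=[CH2:8].N#Cc1cccc(C[CH:9]=[O:2])c1>>N#Cc1cccc(C[C@@H:9]2[CH2:8][C:3](Br)=[CH:5][CH2:7][O:2]2)c1`. Bromine sits on C3, an inner carbon of the four-carbon chain C8, C3, C5, C7, and the chain ends in two methylene ends, C8 and C7. The aldehyde carbon C9 carries one hydrogen and a methylene group, and that methylene leads to a benzene ring with a cyano group. Two bonds form, C8-C9 and C7-O2. C3-C5 rises to a double bond, while C8-C3, C5-C7 and C9-O2 each drop to a single bond. The product holds a six-membered ring that contains one oxygen.

As drawn, from left to right, this step is a hetero-Diels-Alder reaction of a diene with a heterodienophile.

The forecaster reasoned that the carbonyl group would be a weak partner in the absence of an acid activator. The forecaster thought that the cyano group should transmit little through the saturated methylene. Bromine on C3 should only mildly perturb the diene. The diene should also pay for adopting its cisoid shape. The forecaster concluded that the barrier would stand above that of an all-carbon cycloaddition. The forecaster reasoned that trading two pi bonds for two sigma bonds would release much energy, but that losing the strong carbonyl pi bond would temper the gain.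

For the height of the saddle point, energies are given in electronic energy at ωB97M-V/def2-TZVP//B3LYP-D3(BJ)/def2-SVP in the gas phase and a barrier is counted from the separated molecules, unless something else is named. The bare electronic count gives a barrier that comes to 23.0 kcal/mol in electronic energy above the separated molecules at ωB97M-V/def2-TZVP//B3LYP-D3(BJ)/def2-SVP in the gas phase. On this height, the blind forecast of 30.0 kcal/mol for the barrier in electronic energy above the separated molecules at ωB97M-V/def2-TZVP//B3LYP-D3(BJ)/def2-SVP in the gas phase lies 7.0 kcal/mol over the calculated value. Zero-point energy comes next, with a barrier that comes to 25.2 kcal/mol in electronic energy with zero-point energy above the separated molecules at ωB97M-V/def2-TZVP//B3LYP-D3(BJ)/def2-SVP in the gas phase. Enthalpy then brings a barrier that comes to 24.3 kcal/mol in enthalpy above the separated molecules at ωB97M-V/def2-TZVP//B3LYP-D3(BJ)/def2-SVP in the gas phase. The harmonic free energy shows a barrier that comes to 38.8 kcal/mol in free energy (harmonic, 1 atm) above the separated molecules at ωB97M-V/def2-TZVP//B3LYP-D3(BJ)/def2-SVP in the gas phase. Grimme's handling of the low modes yields a barrier that comes to 39.9 kcal/mol in free energy (low modes after Grimme, 1 atm) above the separated molecules at ωB97M-V/def2-TZVP//B3LYP-D3(BJ)/def2-SVP in the gas phase.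

A standard state is the reference to which a free energy is tied: for dissolved species, a fixed concentration of each one, in place of a fixed gas pressure. On that footing the harmonic treatment gives a barrier that comes to 36.9 kcal/mol in free energy (harmonic, 1 M) above the separated molecules at ωB97M-V/def2-TZVP//B3LYP-D3(BJ)/def2-SVP in the gas phase. The low-mode treatment on the same footing yields a barrier that comes to 38.0 kcal/mol in free energy (low modes after Grimme, 1 M) above the separated molecules at ωB97M-V/def2-TZVP//B3LYP-D3(BJ)/def2-SVP in the gas phase.

The second starting point is the minimum at the reactant end of the path, the complex of the two partners. Counted from there, the electronic count shows a barrier that comes to 28.0 kcal/mol in electronic energy above the complex of the two partners at ωB97M-V/def2-TZVP//B3LYP-D3(BJ)/def2-SVP in the gas phase. The harmonic free energy from the same zero gives a barrier that comes to 32.2 kcal/mol in free energy (harmonic, 1 M) above the complex of the two partners at ωB97M-V/def2-TZVP//B3LYP-D3(BJ)/def2-SVP in the gas phase.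

How far apart do the two zeros lie? Counted from the complex of the two partners the barrier in electronic energy at B3LYP-D3(BJ)/def2-SVP in the gas phase is 7.1 kcal/mol higher than counted from the separated molecules. The depth of the complex is no sharp number here: in a double-zeta basis close partners borrow each other's basis functions, and that lowers both the complex and the transition state by a few kcal/mol against the separated molecules.

What remains is where the step leads. The path has a reaction energy of -23.5 kcal/mol in electronic energy between the minima at the two ends of the path at B3LYP-D3(BJ)/def2-SVP in the gas phase. The path also has a reaction energy of -25.6 kcal/mol in electronic energy between the minima at the two ends of the path at ωB97M-V/def2-TZVP//B3LYP-D3(BJ)/def2-SVP in the gas phase. The step has a reaction energy of -30.7 kcal/mol in electronic energy between the separate, relaxed molecules of the two sides at ωB97M-V/def2-TZVP//B3LYP-D3(BJ)/def2-SVP in the gas phase. The blind forecast of -20.0 kcal/mol for the reaction energy in electronic energy between the separate, relaxed molecules of the two sides at ωB97M-V/def2-TZVP//B3LYP-D3(BJ)/def2-SVP in the gas phase lies 10.7 kcal/mol over the calculated value.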